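The question is which bonds change in `C[Si:9](C)(C)[O:1]/[CH:4]=[CH:7]\[C:6](c1ccncc1)=[O:3]>>C[Si:9](C)(C)[O:3]/[C:6](c1ccncc1)=[CH:7]\[CH:4]=[O:1]` and what barrier the step has.

O3-Si9 forms and O1-Si9 breaks: these are the two bonds made and lost outright, and silicon is the atom that changes partner. Every other change is a change of bond order in the chain between the two oxygens. Reading along that chain in the reactant, O1 is single-bonded to C4, C4 is double-bonded to C7, C7 is single-bonded to C6, and C6 is double-bonded to O3. In the product each of these four links has the other order. So C6-C7 rises to a double bond and C4-O1 rises to a double bond. Likewise, O3-C6 drops to a single bond and C7-C4 drops to a single bond.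

The remaining atoms keep their bonds. Si9 carries three methyl groups on both sides. C6 carries a six-membered pyridine ring on both sides, joined through the ring carbon opposite the nitrogen. C4 and C7 each carry one hydrogen on both sides, so no hydrogen moves. In the reactant, C6 and O3 form a ketone group, and O1 links C4 to silicon. In the product, C4 and O1 form an aldehyde group, and O3 links C6 to silicon. The double bond of the reactant is drawn with O1 and C6 on the same side, and that of the product with O3 and C4 on the same side. No atom carries a formal charge on either side. The step is thus a transfer of the silyl group from O1 to O3, with the double bonds of the chain exchanging places.

Each number in a solvent rests on single points at the gas-phase geometries, in electronic energy at B3LYP-D3(BJ)/def2-SVP, and is set against the gas phase; the barrier is counted from the minimum at the reactant end of the path; up to 0.5 kcal/mol counts as about the same. The calculation gives the step a barrier of 11.1 kcal/mol in the gas phase. For acetonitrile, the conductor-like model lowers the barrier by 0.1 kcal/mol; SMD lowers it by 0.4 kcal/mol: both count as about the same as in the gas phase. For toluene, the conductor-like model lowers the barrier by 0.1 kcal/mol; SMD lowers it by 0.2 kcal/mol: both count as about the same as in the gas phase. Acetonitrile and toluene leave the barrier about where the other does, 0.0 kcal/mol apart, both in the conductor-like model. By charge is meant the IAO charge. The labelled atoms are, as drawn, the oxygens O1 and O3, the chain carbons C4, C6 and C7, and the silicon Si9: at them O3-Si9 forms, O1-Si9 breaks, C6-C7 rises to a double bond, C4-O1 rises to a double bond, O3-C6 drops to a single bond and C7-C4 drops to a single bond. Signs aside, the labelled atoms bear about as much charge at the transition state as at the reactant end of the path. In every 100 steps computed alike whose labelled atoms bear about as much charge, signs aside, at the transition state, acetonitrile in the conductor-like model lowers the barrier in 46, raises it in 18 and leaves it about the same in 36: this step belongs to the 36 with about the same barrier; in SMD acetonitrile leaves this step's barrier about the same.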